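`N[C:8](N)([NH:2][CH3:5])[CH3:6]`

C8 is a carbon with no hydrogen on it: two amino groups, the methyl group C6 and the nitrogen N2 all sit there, in the reaction drawn as `N[C:8](N)([NH:2][CH3:5])[CH3:6]>>N[C-:8](N)[NH+:2]=[CH2:5].[CH4:6]`. N2 carries one hydrogen and a second methyl group, whose carbon is C5, and H5 is one of the three hydrogens on C5. What is called its class here: steps of two public data sets, computed anew, whose bonds form, break and change in order between the same elements and in the same pattern as this one's. The reactant `[CH3:5][NH:2][C:8]([CH3:6])(N)N` is a small neutral molecule with three carbons and three nitrogens, all three nitrogens bonded to C8. As drawn, it has no ring and no multiple bond. The two methyl groups are the reacting ends: C6 stands directly on C8, while C5 stands on N2, with N2 between C5 and C8. One molecule goes in and two come out. In this step, C8-C6 breaks, C5-H5 breaks, and C6-H5 forms. The hydrogen H5 passes from the carbon on N2 to the carbon that leaves C8. The two amino groups take no part in these bond changes and stay on C8 throughout. What is new on the product side is methane, `[CH4:6]`, with H5 as the fourth hydrogen on C6, and the fragment `[CH2:5]=[NH+:2][C-:8](N)N`. In that fragment C5 is a methylene end with two hydrogens, drawn with a double bond to N2. N2 keeps its hydrogen and bears a positive formal charge. C8 now has three neighbours, the two amino groups and N2, and bears a negative formal charge, which leaves the fragment neutral overall. Gas phase, electronic energies, barriers from the minimum at the reactant end of the path; the geometries come from B3LYP-D3(BJ)/def2-SVP. The barrier of this step: 78.0 kcal/mol at M06-2X/def2-TZVP; 77.9 kcal/mol at ωB97M-V/def2-TZVP; the move, -0.1 kcal/mol. Among the 79 steps of its class computed alike the median move is +0.4 kcal/mol; between -0.1 kcal/mol and +0.8 kcal/mol lie eight of ten: this step lies at the lower edge of that span. The class's median move, +0.4 kcal/mol, is small: what counts on a next step of this class computed alike is the allowance: the barrier at M06-2X/def2-TZVP with the median added came within 0.5 kcal/mol of the barrier at ωB97M-V/def2-TZVP in eight of ten or more of these steps. This step's own sum, 78.4 kcal/mol, misses its barrier at ωB97M-V/def2-TZVP by 0.5 kcal/mol: within the allowance; without the median added the miss is 0.1 kcal/mol; this step is itself among the 79 steps counted.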